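The question is which bonds change between the labelled atoms in `C[C:9](=[O:1])[N:6](C)[Si:3](C)(C)C(F)F>>C/[C:9]([O:1][Si:3](C)(C)C(F)F)=[N:6]\C`, and how far the barrier of this step is corrected. As drawn, from left to right, this step is a 1,3-shift of a silyl group from nitrogen to oxygen.

The reactant is an acetamide whose nitrogen bears silicon. C9 carries a methyl group, a double bond to O1 and a single bond to N6. N6 has three neighbours: C9, a methyl group and Si3. Si3 has four neighbours: N6, two methyl groups and a difluoromethyl group. The two fluorine atoms stand on the carbon of that last group, and this carbon is bonded to Si3. O1 has C9 as its sole neighbour in the reactant and carries no further group.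

The reacting atoms are four: Si3, N6, C9 and O1. They form the chain O1, C9, N6, Si3, with the silyl group at the nitrogen end and O1 at the other end. The methyl groups on C9 and N6, the two methyl groups on Si3 and the difluoromethyl group belong to none of the bonds that change.

Two bonds at silicon are concerned: Si3-N6 breaks, and Si3-O1 forms as a new bond. Two bonds in the chain change their order: N6-C9 rises to a double bond, and C9-O1 drops to a single bond. Reactant and product are isomers. What is new in the product, a silyl imidate, is the silicon on O1 and a nitrogen N6 that bears its methyl group and C9 alone, while Si3 bears O1 in place of N6.

In this class one molecule passes through the saddle point; level, geometries and harmonic frequencies: B3LYP-D3(BJ)/def2-SVP, gas phase; both barriers count from the reactant at its lowest located minimum. Zero-point energy is what a molecule's vibrations keep at absolute zero; a barrier takes in its change from starting point to saddle point. The barrier goes from 13.9 kcal/mol in electronic energy to 13.4 kcal/mol with zero-point energy: by -0.5 kcal/mol. In the 104 reactions counted for this class the median correction is -0.5 kcal/mol, four in five from -0.8 kcal/mol to -0.3 kcal/mol. Taking 0.5 kcal/mol off the electronic barrier of each of these reactions gave the one with zero-point energy to within 0.3 kcal/mol in at least four cases in five: the margin to keep. Here: 13.9 kcal/mol less 0.5 kcal/mol leaves 13.4 kcal/mol, against 13.4 kcal/mol computed: 0.0 kcal/mol apart, inside the margin.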